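Start with what sits where. In the azide `Cc1ccc([N:5]=[N+:4]=[N-:3])cc1`, N5 carries a tolyl ring and N3 is the free end of the chain N5, N4, N3. In the alkyne `C[C:1]#[C:7]Br`, C1 carries a methyl group and C7 carries bromine. The whole step as drawn: `Cc1ccc([N:5]=[N+:4]=[N-:3])cc1.C[C:1]#[C:7]Br>>Cc1ccc(-[n:5]2[n:4][n:3][c:1](C)[c:7]2Br)cc1`. Two bonds form, N5-C7 and N3-C1, and a five-membered ring closes with the tolyl ring on N5 and bromine on the neighbouring C7.

The step drawn here, read from left to right, is a 1,3-dipolar cycloaddition of an azide to an alkyne.

The forecaster thought the tolyl group would hardly change the azide's frontier orbitals. It reasoned that the methyl and the bromine left neither end of the triple bond strongly polarized. It expected such an unactivated alkyne to react slowly and only with heating. It also expected the bromine next to the aryl-bearing nitrogen to push the barrier up a bit. For the energy of the whole step, the forecaster reasoned that two new sigma bonds and the new ring would outweigh the lost pi bonding. It expected the bromine beside the aryl to trim the energy released slightly.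

Now the energies. Unless something else is named, an energy here is an electronic energy at ωB97M-V/def2-TZVP on geometries from B3LYP-D3(BJ)/def2-SVP in the gas phase, and a barrier is counted from the separated molecules. The calculation starts from a barrier in electronic energy above the separated molecules at ωB97M-V/def2-TZVP//B3LYP-D3(BJ)/def2-SVP in the gas phase that comes to 21.3 kcal/mol. The blind forecast of 27.0 kcal/mol for the barrier in electronic energy above the separated molecules at ωB97M-V/def2-TZVP//B3LYP-D3(BJ)/def2-SVP in the gas phase lies 5.7 kcal/mol over the calculated value.

That is still the bare electronic energy, so next come the other kinds. Zero-point energy is the vibrational energy a molecule keeps even at absolute zero. Including it brings a barrier in electronic energy with zero-point energy above the separated molecules at ωB97M-V/def2-TZVP//B3LYP-D3(BJ)/def2-SVP in the gas phase that comes to 21.8 kcal/mol. Enthalpy comes next, with a barrier in enthalpy above the separated molecules at ωB97M-V/def2-TZVP//B3LYP-D3(BJ)/def2-SVP in the gas phase that comes to 21.6 kcal/mol. Moving on to free energy, the step has a barrier in free energy (harmonic, 1 atm) above the separated molecules at ωB97M-V/def2-TZVP//B3LYP-D3(BJ)/def2-SVP in the gas phase that comes to 32.9 kcal/mol. The treatment of the low modes enters with a barrier in free energy (low modes after Grimme, 1 atm) above the separated molecules at ωB97M-V/def2-TZVP//B3LYP-D3(BJ)/def2-SVP in the gas phase that comes to 34.1 kcal/mol. For the standard state, the harmonic treatment has a barrier in free energy (harmonic, 1 M) above the separated molecules at ωB97M-V/def2-TZVP//B3LYP-D3(BJ)/def2-SVP in the gas phase that comes to 31.0 kcal/mol, and the Grimme treatment has a barrier in free energy (low modes after Grimme, 1 M) above the separated molecules at ωB97M-V/def2-TZVP//B3LYP-D3(BJ)/def2-SVP in the gas phase that comes to 32.2 kcal/mol.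

All of these count from the separated molecules. The count can also begin somewhere else. From there the calculation has a barrier in electronic energy above the complex of the two partners at ωB97M-V/def2-TZVP//B3LYP-D3(BJ)/def2-SVP in the gas phase that comes to 25.6 kcal/mol. The free-energy count from that complex comes to a barrier in free energy (low modes after Grimme, 1 atm) above the complex of the two partners at ωB97M-V/def2-TZVP//B3LYP-D3(BJ)/def2-SVP in the gas phase that comes to 26.6 kcal/mol. Counted from the complex of the two partners the barrier in electronic energy at B3LYP-D3(BJ)/def2-SVP in the gas phase is 6.3 kcal/mol higher than counted from the separated molecules. The depth of the complex is no sharp number here: in a double-zeta basis close partners borrow each other's basis functions, and that lowers both the complex and the transition state by a few kcal/mol against the separated molecules.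

Last question: where does the step lead? The ring closure ends in `Cc1ccc(-n2nnc(C)c2Br)cc1`. The path has a -68.4 kcal/mol reaction energy in electronic energy between the minima at the two ends of the path at ωB97M-V/def2-TZVP//B3LYP-D3(BJ)/def2-SVP in the gas phase. The same minima show a -64.7 kcal/mol reaction energy in electronic energy between the minima at the two ends of the path at B3LYP-D3(BJ)/def2-SVP in the gas phase. The separated molecules show a -72.8 kcal/mol reaction energy in electronic energy between the separate, relaxed molecules of the two sides at ωB97M-V/def2-TZVP//B3LYP-D3(BJ)/def2-SVP in the gas phase. The blind forecast of -55.0 kcal/mol for the reaction energy in electronic energy between the separate, relaxed molecules of the two sides at ωB97M-V/def2-TZVP//B3LYP-D3(BJ)/def2-SVP in the gas phase lies 17.8 kcal/mol over the calculated value.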